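`C=C(C)/C(N)=[N:5]/[H].[N:1]#[N:3]`

The forecaster's first thought on seeing the two structures is that nothing here should go easily. Let us put on the board what is drawn before we follow that thought. One molecule carries an imine-type nitrogen, N5, with a hydrogen, H5, on it. The carbon next to N5 bears an amino group and an isopropenyl group. The other molecule is a diatomic of two nitrogens, N1 and N3, joined by a triple bond. In the product N5 is attached to N1, and H5 has moved to N3. We read off the changes one by one: N5-N1 forms, N3-H5 forms, N5-H5 breaks. The four reacting atoms, N5, H5, N3 and N1, have to close up into a ring of four atoms at the transition state. To fix names for the rest of the discussion, partner A is `[H]/[N:5]=C(\N)C(=C)C`, which bears N5 and H5, and partner B is `[N:1]#[N:3]`, which bears N1 and N3.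

Now the reasoning from the structures alone. The forecaster reasoned that the diatomic would be a very poor acceptor, with strong pi bonds that should be hard to polarize. It reasoned that N5 would be only moderately nucleophilic, and that the help from the neighbouring amino group should fall short of making the addition attractive. The forecaster thought that the four-membered array would force awkward angles on the migrating hydrogen. The forecaster argued that the product should lie high above the starting pair, so the transition state was expected to look like the product. From all this it expected a very high barrier and a late transition state. For the hydrogen, the forecaster pictured H5 more than midway across, and it guessed that H5 would sit somewhat closer to N3 than to N5.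

We turn to the calculation, and we start with the geometry around the hydrogen. On the receiving side, the optimised saddle point has N3-H5 at 1.16 Å at the transition state. The forecast of 1.30 Å for N3-H5 came out 0.14 Å too long, which counts as a hit. For scale, the same contact ends as N3-H5 at 1.05 Å at the product end of the path. On the side that the hydrogen leaves, we begin from N5-H5 at 1.03 Å at the reactant end of the path, and the saddle point shows N5-H5 at 1.61 Å at the transition state. As to this departing contact, the forecast of 1.35 Å for N5-H5 came out 0.26 Å too short. The third edge of the ring is the contact between the two molecules, and here we find N5-N1 at 1.96 Å, against N5-N1 at 1.38 Å at the product end of the path.

How far have the bonds come in electronic terms? One convention before we go on: the charges are IAO charges and the bond orders are of Wiberg's kind, in the IAO basis, at B3LYP-D3(BJ)/def2-SVP. For the hydrogen's new bond, N3-H5 has made 69% of its change in bond order at the transition state, and for its old one, N5-H5 has made 70% of its change in bond order. For the contact between the partners, N5-N1 has made 54% of its change in bond order. Over the whole set, the three forming and breaking bonds have made 64% of their change in bond order on average. On the place of the saddle point along the path, the blind forecast that the transition state would be late holds: the transition state is late.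

What does each molecule pay to get there? For the energies we need a convention as well: the level is M06-2X/def2-TZVP//B3LYP-D3(BJ)/def2-SVP in the gas phase and the energies are given in electronic energy, unless something else is named; a barrier is counted from the complex of the two partners. Splitting the climb into its parts, we see that the 88.0 kcal/mol of electronic energy to distort partner A, the 6.3 kcal/mol of electronic energy to distort partner B and the electronic interaction energy of -10.3 kcal/mol between them add up to the barrier of 84.0 kcal/mol in electronic energy above the separated molecules at B3LYP-D3(BJ)/def2-SVP in the gas phase. The thermodynamic side of the step comes out as a 61.6 kcal/mol reaction energy in electronic energy between the minima at the two ends of the path at M06-2X/def2-TZVP//B3LYP-D3(BJ)/def2-SVP in the gas phase. That leaves the height of the saddle point itself, for which we write on the board a 98.6 kcal/mol barrier in electronic energy above the complex of the two partners at M06-2X/def2-TZVP//B3LYP-D3(BJ)/def2-SVP in the gas phase. The blind forecast of 72.0 kcal/mol for the barrier in electronic energy above the complex of the two partners at M06-2X/def2-TZVP//B3LYP-D3(BJ)/def2-SVP in the gas phase came out 26.6 kcal/mol too low.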